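Start with the bonds that have to be made and broken, and read them off the labels of the reaction as drawn: `CC/[N:9]=[C:7](\C)[N:5](C)[C:2](=O)CC(=O)OC>>CC[N:9](/[C:7](C)=[N:5]/C)[C:2](=O)CC(=O)OC`. As drawn, from left to right, this step is a 1,3-shift of an acyl group between the two nitrogens of an amidine.

What does the molecule on the left hold? Its core is the amidine unit of N9, C7 and N5, with C7 between the two nitrogens. C7 carries a methyl group and is joined to N9 by a double bond and to N5 by a single bond. N9 has two neighbours: C7 and an ethyl group. N5 has three: C7, a methyl group and the acyl carbon C2. And what is C2? It is a carbonyl carbon, bonded to its oxygen, to N5 and to a methylene carbon. That methylene carbon is bonded in turn to the carbon of a methyl ester group. The molecule holds no ring, and its chain holds two carbonyl groups, the one at C2 and the one of the ester.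

Which bonds change? C2-N9 forms, a new bond between the acyl carbon and the nitrogen with the ethyl group. C2-N5 breaks. Two further bonds change in the same step: N5-C7 rises to a double bond, and C7-N9 drops to a single bond. All four lie among the atoms C2, N5, C7 and N9. The carbonyl oxygen on C2, the methylene carbon and the ester group stand outside this list of changed bonds.

What is new on the right? N9 now bears the acyl group beside its ethyl group and its single bond to C7, and N5, doubly bonded to C7, bears a methyl group and no acyl group.

In this class one molecule passes through the saddle point; level, geometries and harmonic frequencies: B3LYP-D3(BJ)/def2-SVP; an ideal gas, 298.15 K, 1 atm; barriers count from the reactant at its lowest located minimum. From electronic to Gibbs free energy a barrier adds three changes: zero-point energy, thermal enthalpy, and entropy times minus the temperature. The barrier goes from 26.9 kcal/mol in electronic energy to 26.4 kcal/mol in free energy: by -0.5 kcal/mol. Over 59 counted reactions of the class: a median of -1.3 kcal/mol, -2.1 kcal/mol to -0.5 kcal/mol for four in five; here it lies at the upper end of that range. Taking 1.3 kcal/mol off the electronic barrier of each of these reactions gave the one in free energy to within 0.8 kcal/mol in at least four cases in five: the margin to keep. Here: 25.6 kcal/mol with the median correction, 26.4 kcal/mol by the calculation: 0.8 kcal/mol apart, inside the margin.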